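Two bonds break and one forms in `[H]/N=[C:4](C)/[N:7]=[C:1](/C)[N:9](C)C>>[H]/N=[C:4](\C)[N:9](C)C.C[C:1]#[N:7]`. N9-C4 forms. C4-N7 breaks, and N9-C1 breaks. The bonds that change in this step: a carbon-nitrogen bond forms, two carbon-nitrogen bonds break and a carbon-nitrogen double bond becomes a triple bond; the members of its class, steps that start from one molecule, drawn from a public data set and recomputed here, share this pattern. Of a structure only the changing bonds, and which of them have an atom in common, decide on membership; 9 non-hydrogen atoms is the largest member's size. The reactant is one neutral open-chain molecule, and N7, which bears no hydrogen, links its two central carbons. C4 carries a methyl group and a double bond to an imine nitrogen that bears one hydrogen, and its single bond to N7 completes its three neighbours. C1 carries a methyl group, a double bond to N7 and a single bond to N9, the nitrogen of a dimethylamino group. In the drawn reactant, N9 and C4 stand at the two ends of the chain N9, C1, N7, C4, and the new bond joins those ends. At the saddle point the reacting atoms form a ring of four atoms: C4, N7, C1 and N9. One molecule gives two neutral products. In the first, C4 bears the dimethylamino group through N9 in place of N7. The second is acetonitrile, where C1-N7 rises to a triple bond. The geometries come from B3LYP-D3(BJ)/def2-SVP; the barriers, electronic energies in the gas phase, count from the minimum at the reactant end of the path. -0.7 kcal/mol: by so much this step's barrier moves from M06-2X/def2-TZVP, 60.3 kcal/mol, to ωB97M-V/def2-TZVP, 59.6 kcal/mol. For that change the class's median is -1.3 kcal/mol over 36 steps computed alike; eight of ten lie between -2.0 kcal/mol and -0.4 kcal/mol; this step lies inside that span. A next step of this class computed alike: its barrier at M06-2X/def2-TZVP plus the class's median, give or take 0.9 kcal/mol, is what to expect at ωB97M-V/def2-TZVP: it held in eight of ten or more of these steps. On this step itself the barrier at M06-2X/def2-TZVP lies 0.7 kcal/mol from the one at ωB97M-V/def2-TZVP; the median added brings it to 59.0 kcal/mol, 0.6 kcal/mol away: within the allowance. This step is one of the 36 steps counted.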